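In `Cl[C:5]#[N+:1][O-:3].O=C1CCC[CH:9]=[C:4]1F>>O=C1CCC[C@H:9]2[O:3][N:1]=[C:5](Cl)[C@@:4]12F` each reacting atom can be described from the drawing alone. On the left, C5 bears a chlorine and is triply bonded to N1, which carries the formally negative oxygen O3. In the six-membered ring of the partner, C4 bears a fluorine and stands next to the ketone carbon, while its double-bonded neighbour C9 bears one hydrogen and is joined to a ring methylene.

The step drawn here, read from left to right, is a 1,3-dipolar cycloaddition of a nitrile oxide to an alkene.

Two bonds form, C5-C4 and O3-C9, and C4-C9 drops to a single bond and C5-N1 to a double bond in the same step. At the transition state the reacting atoms C5, N1, O3, C9 and C4 form a ring of five atoms. In the product, C4 carries the fluorine and C5 the chlorine, and the new five-membered ring shares C4 and C9 with the old one.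

The forecaster reasoned that bonding the carbon end of the dipole to C4 was a mismatch, since that end would normally attack C9. That mismatch and the cost of building a quaternary carbon with fluorine should push the barrier up. The chlorine on the dipole was expected to pull the other way and make it quite reactive. The forecaster judged the cyclic conjugated ketone a decent partner as well. For the whole step, the forecaster argued that trading two pi bonds for two sigma bonds should release energy. Loss of conjugation with the ketone and the fluorine on a new quaternary carbon were expected to trim that release a little.

Unless something else is named, an energy here is an electronic energy at ωB97M-V/def2-TZVP on geometries from B3LYP-D3(BJ)/def2-SVP in the gas phase, and a barrier is counted from the separated molecules. Under that convention the calculation gives an 8.7 kcal/mol barrier in electronic energy above the separated molecules at ωB97M-V/def2-TZVP//B3LYP-D3(BJ)/def2-SVP in the gas phase. The blind forecast of 15.0 kcal/mol for the barrier in electronic energy above the separated molecules at ωB97M-V/def2-TZVP//B3LYP-D3(BJ)/def2-SVP in the gas phase lies 6.3 kcal/mol over the calculated value.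

The count of a barrier can also begin elsewhere. On that count the path has a 15.3 kcal/mol barrier in electronic energy above the complex of the two partners at ωB97M-V/def2-TZVP//B3LYP-D3(BJ)/def2-SVP in the gas phase. The distance between the two zeros comes next. Counted from the complex of the two partners the barrier in electronic energy at B3LYP-D3(BJ)/def2-SVP in the gas phase is 8.4 kcal/mol higher than counted from the separated molecules. The depth of the complex is no sharp number here: in a double-zeta basis close partners borrow each other's basis functions, and that lowers both the complex and the transition state by a few kcal/mol against the separated molecules.

The second thing that can be varied here is the method, with every structure left in place. With the saddle point and the minima on both sides kept as optimised at B3LYP-D3(BJ)/def2-SVP, the barrier in electronic energy above the separated molecules in the gas phase comes to 4.3 kcal/mol at B3LYP-D3(BJ)/def2-SVP, 8.5 kcal/mol at M06-2X/6-311+G(d,p), 12.2 kcal/mol at M06-2X/def2-TZVP, 8.8 kcal/mol at ωB97X-D/6-311+G(d,p) and 8.7 kcal/mol at ωB97M-V/def2-TZVP. Each of these values can also be stated as a shift from the first one. Going from B3LYP-D3(BJ)/def2-SVP to M06-2X/6-311+G(d,p)//B3LYP-D3(BJ)/def2-SVP, in electronic energy in the gas phase, raises the barrier, counted from the separated molecules, by 4.1 kcal/mol, and going from B3LYP-D3(BJ)/def2-SVP to M06-2X/def2-TZVP//B3LYP-D3(BJ)/def2-SVP, in electronic energy in the gas phase, raises the barrier, counted from the separated molecules, by 7.9 kcal/mol. In the same way, going from B3LYP-D3(BJ)/def2-SVP to ωB97X-D/6-311+G(d,p)//B3LYP-D3(BJ)/def2-SVP, in electronic energy in the gas phase, raises the barrier, counted from the separated molecules, by 4.4 kcal/mol.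

Where the step leads is the last question. The calculation has a -48.4 kcal/mol reaction energy in electronic energy between the minima at the two ends of the path at ωB97M-V/def2-TZVP//B3LYP-D3(BJ)/def2-SVP in the gas phase. Beside it stands a -38.4 kcal/mol reaction energy in electronic energy between the minima at the two ends of the path at B3LYP-D3(BJ)/def2-SVP in the gas phase. Next comes a -55.0 kcal/mol reaction energy in electronic energy between the separate, relaxed molecules of the two sides at ωB97M-V/def2-TZVP//B3LYP-D3(BJ)/def2-SVP in the gas phase. On the energy of the whole step, the blind forecast of -45.0 kcal/mol for the reaction energy in electronic energy between the separate, relaxed molecules of the two sides at ωB97M-V/def2-TZVP//B3LYP-D3(BJ)/def2-SVP in the gas phase lies 10.0 kcal/mol over the calculated value.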